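`[BH3-:5][NH3+:7].C1COC([C:3](C2CC2)=[O:1])O1>>[BH2:5][NH2:7].C1COC([C@@H:3](C2CC2)[OH:1])O1`

`[BH3-:5][NH3+:7].N#Cc1ccc([C:3](C2CC2)=[O:1])cc1>>[BH2:5][NH2:7].N#Cc1ccc([C@@H:3](C2CC2)[OH:1])cc1`

The two reactions shown share their class: either one, taken from left to right as drawn, is a transfer of two hydrogens from an amine borane to a carbonyl group.

One group on C3 is all that separates the two: in the 1,3-dioxolan-2-yl member C3 carries a 1,3-dioxolan-2-yl ring, in the 4-cyanophenyl member a 4-cyanophenyl ring. The left-hand side of each reaction holds two molecules. One is the amine borane, with three hydrogens on B5, three on N7, a formal minus charge on B5 and a formal plus charge on N7. The other is a ketone whose carbonyl carbon C3 bears a cyclopropyl ring and the changed group. The right-hand side holds two neutral molecules: a boron-nitrogen molecule with two hydrogens each on B5 and N7, and a secondary alcohol. Two bonds are new there, H5-C3 and H7-O1. Two are gone, B5-H5 and H7-N7. C3-O1 drops to a single bond, and C3 is drawn as a stereocentre with one configuration. The changed group is bonded directly to C3, an atom whose bonds change, on the left-hand side and on the right-hand side alike. In the 1,3-dioxolan-2-yl member the atom on C3 is the carbon between the two oxygens of a five-membered ring. In the 4-cyanophenyl member it is a carbon of a benzene ring, and the cyano group stands on the ring carbon opposite, three ring bonds off. No atom of either group has a bond that changes.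

Two reaction energies within 1.0 kcal/mol of each other are too close to call; otherwise the more negative one is named as the lower; a reaction energy is, for both members, the difference between the separate, relaxed molecules of the two sides, left-hand side subtracted from right-hand side; gas phase and electronic energy are common to the four reaction energies; at neither level is a structure relaxed again: reactants and products stand as optimised at B3LYP-D3(BJ)/def2-SVP.

For the reaction energy at B3LYP/def2-SVP the calculation returns -21.2 kcal/mol for the 1,3-dioxolan-2-yl member and -13.6 kcal/mol for the 4-cyanophenyl member: a difference of 7.6 kcal/mol, and the 1,3-dioxolan-2-yl member lies lower.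

The 1,3-dioxolan-2-yl member has a reaction energy of -21.4 kcal/mol at B3LYP-D3(BJ)/def2-SVP, the 4-cyanophenyl member one of -14.4 kcal/mol, so that the 1,3-dioxolan-2-yl member lies 7.0 kcal/mol lower.

On paper, the 4-cyanophenyl member's reaction forwards and the 1,3-dioxolan-2-yl member's backwards add up to an exchange, whose energy is the 4-cyanophenyl member's reaction energy less the 1,3-dioxolan-2-yl member's.

Putting B3LYP-D3(BJ)/def2-SVP in place of B3LYP/def2-SVP shifts the 1,3-dioxolan-2-yl member's reaction energy by -0.2 kcal/mol and the 4-cyanophenyl member's by -0.8 kcal/mol: the difference goes from +7.6 kcal/mol to +7.0 kcal/mol, a change of 0.6 kcal/mol.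

For this class the count runs over 271 pairs, which draw on 249 reactions: a pair's difference changes by a median of 0.3 kcal/mol, against 0.5 kcal/mol for a reaction energy alone, both as sizes; in eight pairs out of ten the change is 0.6 kcal/mol or less; a lower member is named at B3LYP/def2-SVP in 202 pairs; at B3LYP-D3(BJ)/def2-SVP that member stays lower in 187, gives way in none, and the call is too close in 15; this pair is part of that count.

In the case of one more pair from this class, the difference at B3LYP/def2-SVP serves as the estimate at B3LYP-D3(BJ)/def2-SVP, to within 0.6 kcal/mol eight times out of ten; the ranking is kept in 187 of 202 ranked pairs; one reaction energy alone shifts by 0.5 kcal/mol in the median, more than the 0.3 kcal/mol of a difference but short of double; the counts compare one setting with the other and give no verdict on either level.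

In this pair the difference changes by 0.6 kcal/mol, within the rule's 0.6 kcal/mol; the ranking is the same both times: the 1,3-dioxolan-2-yl member lies lower at B3LYP/def2-SVP and at B3LYP-D3(BJ)/def2-SVP.

How often such an estimate holds was counted on some computed cases of the class; for further cases it may hold less often.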